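Which bonds change in the reaction below, and how high is its barrier? The groups on and next to the reacting atoms can be read off the reaction as drawn, `C[Si](C)(C)C[C:1]1=[N:8][C@H:7](C)[CH2:2]1>>C[Si](C)(C)C[C:1](=[CH2:2])/[N:8]=[CH:7]/C`.

As drawn, from left to right, this step is a four-electron ring opening of a 1-azetine.

The ring of the reactant has four atoms, C1, N8, C7 and C2, with a double bond between C1 and N8 and single bonds around the rest of the ring. C1 carries the trimethylsilylmethyl group: a methylene carbon outside the ring, joined to a silicon atom that holds three methyl groups. This silicon atom stands one carbon away from C1 and is bonded to no ring atom. C7 carries a methyl group and one hydrogen, and it is the one stereocentre of the reactant. C2 is a ring methylene with two hydrogens and no other group. N8 carries no substituent: its bonds go to C1 and C7 alone.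

Across the arrow no atom enters or leaves, and all of these groups stay on their atoms. The one bond that breaks is C2-C7, the ring bond between the methylene carbon and the carbon bearing the methyl group. The other three ring bonds change their order: C2-C1 rises to a double bond, N8-C7 rises to a double bond, and C1-N8 drops to a single bond.

The product, `[CH2:2]=[C:1](C[Si](C)(C)C)/[N:8]=[CH:7]/C`, is an open chain with two double bonds linked through a single bond. C2 is now a terminal methylene, and C7 is now a doubly bonded carbon and a stereocentre no longer. The double bond N8-C7 is drawn with C1 and the methyl group on opposite sides.

Both barriers count from the reactant at its lowest located minimum, at B3LYP-D3(BJ)/def2-SVP, with geometries and harmonic frequencies of that level, as an ideal gas at 298.15 K and 1 atm; in this class one molecule passes through the saddle point. Added here are the changes in zero-point energy and thermal enthalpy and the entropy term, which is minus the temperature times the change in entropy. The barrier goes from 32.4 kcal/mol in electronic energy to 29.7 kcal/mol in free energy: by -2.7 kcal/mol. The entropy term alone comes to -0.8 kcal/mol: a single molecule keeps its translation and nearly all its rotation on the way to the saddle point. Four in five of 329 counted reactions of the class show a correction from -2.4 kcal/mol to -1.1 kcal/mol, median -1.6 kcal/mol; here it lies under that range. A margin of 0.8 kcal/mol around the electronic barrier less 1.6 kcal/mol took in at least four in five of these reactions: keep it for a further reaction. 32.4 kcal/mol less 1.6 kcal/mol leaves 30.8 kcal/mol; computed: 29.7 kcal/mol; the gap, 1.1 kcal/mol, lies outside the margin.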